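`C[N:1]1[C:9](=[O:8])[C:4](=[O:5])[CH:2]=[C:3]1c1ccc(F)cc1`

The bonds to settle are N1-C9 and C9-C4, and the drawing carries both: `C[N:1]1[C:9](=[O:8])[C:4](=[O:5])[CH:2]=[C:3]1c1ccc(F)cc1>>C/[N:1]=[C:3](\c1ccc(F)cc1)[CH:2]=[C:4]=[O:5].[C-:9]#[O+:8]`. As drawn, from left to right, this step is a loss of carbon monoxide from a pyrrole-2,3-dione to an imidoylketene.

The reactant is a five-membered ring of N1, C9, C4, C2 and C3. N1 carries a methyl group and is tied to C3 and to C9. C9 is a carbonyl carbon bearing O8, and it is bonded to C4, a second carbonyl carbon bearing O5. C2 bears one hydrogen and is joined to C3 by a double bond. C3 carries the para-fluorophenyl group. None of the atoms gains a new partner in the drawing. N1-C9 breaks and C9-C4 breaks, and the ring opens. C9-O8 rises to a triple bond, and C9 departs with O8 as carbon monoxide, drawn with a formal minus charge on C9 and a formal plus charge on O8. In the open chain, N1-C3 rises to a double bond and N1 becomes an imine nitrogen. C2-C3 drops to a single bond. C4-C2 rises to a double bond, and the ketene unit runs C2, C4, O5. The chain reads from the imine carbon C3 through C2 to C4, with O5 at its end.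

Every structure stays as optimised in the gas phase; a solvent model changes the energy alone; barriers are told in electronic energy, at B3LYP-D3(BJ)/def2-SVP; as its zero a barrier has the reactant at its lowest located minimum. The barrier of this step is 50.8 kcal/mol in a conductor-like polarizable continuum model of acetonitrile, 52.4 kcal/mol in the SMD (solvation model based on density) continuum model of acetonitrile: a change of +1.6 kcal/mol. Looking at all 245 counted steps of this class, the median of the shifts is +1.6 kcal/mol, and +1.3 kcal/mol to +1.9 kcal/mol is the span of eight in ten; this step, itself counted, lies within that span. Turning to a further step of this class, the class's rule gives that step's barrier in the SMD model of acetonitrile as the one in the conductor-like model of acetonitrile plus 1.6 kcal/mol; the margin on that is 0.3 kcal/mol, the span's greatest distance from the median; such a margin leaves each model's own error aside. Put to this step, the rule gives 50.8 kcal/mol plus 1.6 kcal/mol, or 52.4 kcal/mol: to the tenth the barrier computed in the SMD model of acetonitrile; without the 1.6 kcal/mol of the rule the gap is 1.6 kcal/mol.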